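`C[C:8](=N)[CH3:6].[H]/N=[CH:3]\[NH2:7]`

C8 carries two methyl groups, one of them the carbon C6, and a double bond to a nitrogen. C3 carries one hydrogen, a double bond to another nitrogen and the amino nitrogen N7. Written out, the exchange is `C[C:8](=N)[CH3:6].[H]/N=[CH:3]\[NH2:7]>>[H]/N=[C:8](\C)[NH2:7].[H]/N=[CH:3]\[CH3:6]`. What does the drawing demand? C6-C3 forms and C8-N7 forms, while C6-C8 breaks and N7-C3 breaks, so C6 and N7 trade places between C8 and C3. At the transition state the reacting atoms form a ring of four atoms.

The forecaster reasoned that the methyl carbon C6 would have no lone pair or pi bond with which to bridge two partners, and it expected the shift of that carbon to govern the barrier. The forecaster argued that the lone pair of the amino group should begin to add to C8 and lead the exchange. That addition should make C3 electrophilic and draw C6 towards it. The forecaster expected C6-C3 to form before N7-C3 gave way. The forecaster judged that the methyl shift would place the transition state late. It pictured a path in two stages, first the nitrogen addition and then the carbon shift with the nitrogen departing.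

Now the path. What follows is electronic energy at B3LYP-D3(BJ)/def2-SVP in the gas phase wherever nothing else is named, with each barrier counted from the complex of the two partners. The charges are IAO charges and the bond orders are of Wiberg's kind, in the IAO basis.

Where do C8-N7 and C6-C3 stand at the opening point of the stretch? At 1% of the stretch of the path in which the bonds change the electronic energy at B3LYP-D3(BJ)/def2-SVP in the gas phase is 32.1 kcal/mol above the complex of the two partners, with C6-C3 at 2.85 Å (bond order 0.00), C8-N7 at 2.08 Å (0.15), C6-C8 at 1.52 Å (1.00), N7-C3 at 1.37 Å (1.14).

At what place are C8-N7 and N7-C3 each half changed? C8-N7 is half changed at 21% of the stretch of the path in which the bonds change, and N7-C3 is half changed at 75% of that stretch.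

Do the bonds change together or one after the other? Along the path C8-N7 changes before C6-C8, and along the path C8-N7 changes before N7-C3. As to the sequence of C6-C3 and N7-C3, the blind forecast that C6-C3 would change before N7-C3 along the path has the numbers leaning in its favour: they put C6-C3 ahead, though not by enough on every measure for a firm call. The forecast that the path would run in two stages does not hold: the path runs in one stage.

Where on the stretch does the saddle sit? The transition state lies at 56% of the stretch of the path in which the bonds change. And how far have the bond changes come there? The blind forecast that the transition state would be late does not hold: judged by how far the bond changes have come at the transition state, 51% on average (under 40% early, over 60% late), the transition state is central; the per cent of the stretch says where it lies on the way, which is another measure.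

How high is that saddle? The calculation gives a barrier of 97.1 kcal/mol in electronic energy above the complex of the two partners at ωB97M-V/def2-TZVP//B3LYP-D3(BJ)/def2-SVP in the gas phase. The path itself carries a barrier of 94.6 kcal/mol in electronic energy above the complex of the two partners at B3LYP-D3(BJ)/def2-SVP in the gas phase. The blind forecast of 70.0 kcal/mol for the barrier in electronic energy above the complex of the two partners at B3LYP-D3(BJ)/def2-SVP in the gas phase was 24.6 kcal/mol too low.

And where do C6-C3 and N7-C3 stand on the far side of the saddle? At 74% of the stretch of the path in which the bonds change the electronic energy at B3LYP-D3(BJ)/def2-SVP in the gas phase is 81.6 kcal/mol above the complex of the two partners, with C6-C3 at 1.91 Å (bond order 0.72), C8-N7 at 1.46 Å (0.94), C6-C8 at 2.54 Å (0.03), N7-C3 at 1.63 Å (0.64). At 74% of that stretch the path is not yet at its end: the energy there lies 78.8 kcal/mol above the minimum at the product end of the path. The step has a reaction energy of 2.8 kcal/mol in electronic energy between the minima at the two ends of the path at B3LYP-D3(BJ)/def2-SVP in the gas phase.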